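The 3,5-difluorophenyl member: `C[C:2]1(C)[S:8][CH:1]=[CH:9][CH:4]=[C:7]1c1cc(F)cc(F)c1>>C[C:2](C)=[C:7](c1cc(F)cc(F)c1)/[CH:4]=[CH:9]\[CH:1]=[S:8]`. The propanoyl member: `CCC(=O)[C:7]1=[CH:4][CH:9]=[CH:1][S:8][C:2]1(C)C>>CCC(=O)[C:7](/[CH:4]=[CH:9]\[CH:1]=[S:8])=[C:2](C)C`.

The two reactions drawn here belong to one class: read from left to right, each is a six-electron ring opening of a 2H-thiopyran, in which the bond from sulfur to the saturated ring carbon breaks, to an open-chain thiocarbonyl compound with a cis middle double bond.

Both reactions share the same ring and the same two methyl groups. Each reactant has a six-membered ring of one sulfur atom and five carbon atoms. C2 is the saturated ring carbon: it bears the two methyl groups and is bonded to S8 and to C7. From S8 the ring runs through C1, C9 and C4 back to C7, and C9-C1 and C7-C4 are its double bonds. C1, C9 and C4 each carry one hydrogen. The drawn change is the same in the two members. S8-C2 breaks, and no new bond joins two atoms. S8-C1, C2-C7 and C4-C9 each rise to a double bond, while C7-C4 and C9-C1 each drop to a single bond. The one group that differs stands on C7. The 3,5-difluorophenyl member has its aryl ring there, joined through a ring carbon; the propanoyl member has its acyl group there, joined through the carbonyl carbon. C7 is no end of the broken bond: it is bonded to C2, which is one end of S8-C2, and it holds C2-C7 and C7-C4. Each product is an open chain in which C2, still bearing both methyl groups, is doubly bonded to C7, which keeps its group, and the chain ends in the thiocarbonyl group C1-S8.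

Either member's barrier starts from the reactant at its lowest located minimum; one set of geometries, from B3LYP-D3(BJ)/def2-SVP, serves both kinds of energy, and the harmonic frequencies come from there too; two barriers that lie 1.0 kcal/mol or less apart count as too close to call; the level B3LYP-D3(BJ)/def2-SVP and the gas phase apply to every barrier here; a free energy here means 298.15 K and an ideal gas at 1 atm for every molecule.

In electronic energy the barrier is 22.7 kcal/mol for the 3,5-difluorophenyl member and 24.3 kcal/mol for the propanoyl member, a gap of 1.6 kcal/mol with the 3,5-difluorophenyl member as the lower.

The 3,5-difluorophenyl member's barrier stands at 21.2 kcal/mol and the propanoyl member's at 22.8 kcal/mol in free energy; the gap is 1.6 kcal/mol, and the lower barrier is the 3,5-difluorophenyl member's.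

With the change of the kind of energy the 3,5-difluorophenyl member's barrier moves by -1.5 kcal/mol and the propanoyl member's by -1.5 kcal/mol: taken as the propanoyl member's barrier less the 3,5-difluorophenyl member's, the gap is +1.6 kcal/mol before the change and after, the same to the tenth.

Taking the counted pairs of the class together, 263 pairs of 242 reactions, a barrier's move has a median size of 1.6 kcal/mol, a gap's move one of 0.2 kcal/mol, and eight of ten gaps move by no more than 0.7 kcal/mol; of the 160 pairs whose gap is called in electronic energy, the order in free energy is the same in 150, the reverse in none and too close to call in 10; this pair is one of those counted.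

Turning to a further pair of the class, what the gap is in electronic energy serves as the estimate in free energy, and eight of ten stay within 0.7 kcal/mol of that; a single barrier is another matter: its median move, 1.6 kcal/mol, is at least twice the gap's, 0.2 kcal/mol; the 0.7 kcal/mol comes from the spread of the gaps' moves and says nothing of the error of the harmonic treatment.

Here the gap moves by 0.0 kcal/mol, which is within the allowance of 0.7 kcal/mol; the order of the two holds, with the 3,5-difluorophenyl member the lower in electronic energy as in free energy.

How often such an estimate holds was counted on some computed cases of the class; for further cases it may hold less often.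

With the geometries unchanged, a better level, ωB97M-V/def2-TZVP, gives electronic barriers of 30.7 kcal/mol for the 3,5-difluorophenyl member and 31.1 kcal/mol for the propanoyl member. By those values the two barriers are too close to rank. In free energy, by the same corrections as above, they become 29.2 kcal/mol for the 3,5-difluorophenyl member and 29.6 kcal/mol for the propanoyl member, so there the two barriers are too close to rank.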